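Start with the anion at the reactant end of the path, every bond still as drawn: `CC(C)C[CH2:3][C:1]([N-:9][O:7][C:2](C)=O)=[O:4]`. The step to be followed is `CC(C)C[CH2:3][C:1]([N-:9][O:7][C:2](C)=O)=[O:4]>>C[C:2](=O)[O-:7].CC(C)C[CH2:3][N:9]=[C:1]=[O:4]`. As drawn, from left to right, this step is a Lossen rearrangement of an O-acyl hydroxamate anion to an isocyanate and a carboxylate ion.

The negative charge stands on N9, which has two neighbours, C1 and O7. C1 is a carbonyl carbon: it carries O4 and the alkyl chain, joined through its methylene carbon C3. O7 links N9 to the acetyl group, whose carbonyl carbon is C2. Now compare the right-hand side, `C[C:2](=O)[O-:7]` and `CC(C)C[CH2:3][N:9]=[C:1]=[O:4]`. C3 stands on N9 there, O7 has gone off with C2 as the carboxylate ion, and C1 has two neighbours, N9 and O4. So C3-N9 forms, C3-C1 breaks and N9-O7 breaks, and C1-N9 rises to a double bond. The branched end of the chain, with its two methyl groups, is the same on both sides. As a chemist planning around this step, I want to know where the top of the climb sits and in what sequence those three bonds change.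

Two conventions come first. Unless something else is named, an energy here is an electronic energy at B3LYP-D3(BJ)/ma-def2-SVP (with p functions on hydrogen) in a conductor-like polarizable continuum model of water, and a barrier is counted from the minimum at the reactant end of the path; the geometries were optimised in that medium too. Bond orders are Wiberg bond orders in the IAO basis and charges are IAO charges.

Where on the way does the transition state lie? The transition state lies at 43% of the stretch of the path in which the bonds change. At that point look at C3-N9, C3-C1 and N9-O7: 43% into the stretch of the path in which the bonds change, the electronic energy at B3LYP-D3(BJ)/ma-def2-SVP (with p functions on hydrogen) in a conductor-like polarizable continuum model of water stands at 26.5 kcal/mol above the minimum at the reactant end of the path; C3-N9 is 2.05 Å long (bond order 0.31), C3-C1 is 1.73 Å long (0.57), N9-O7 is 2.20 Å long (0.22). How high is that point? The computed answer is a barrier of 26.5 kcal/mol in electronic energy above the minimum at the reactant end of the path at B3LYP-D3(BJ)/ma-def2-SVP (with p functions on hydrogen) in a conductor-like polarizable continuum model of water. Beside it stands a barrier of 29.6 kcal/mol in electronic energy above the minimum at the reactant end of the path at ωB97M-V/def2-TZVP//B3LYP-D3(BJ)/ma-def2-SVP (with p functions on hydrogen) in a conductor-like polarizable continuum model of water.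

How far have the three bonds come at the transition state, taken over all of them? The three forming and breaking bonds have made 49% of their change in bond order at the transition state, on average: by that measure (under 40% early, over 60% late) it is central; where it lies on the way, in per cent of the stretch, is another measure. Do the three bonds change together, or one after the other? Along the path N9-O7 changes before C3-N9, and along the path C3-C1 lags behind N9-O7. For the transition state itself, N9-O7 is further along than C3-N9 at the transition state, and N9-O7 is further along than C3-C1 at the transition state. Along the path the bonds change in one stage.

Now take C3-N9, C3-C1 and N9-O7 once more: 99% into the stretch of the path in which the bonds change, the electronic energy at B3LYP-D3(BJ)/ma-def2-SVP (with p functions on hydrogen) in a conductor-like polarizable continuum model of water stands at 12.9 kcal/mol below the minimum at the reactant end of the path; C3-N9 is 1.51 Å long (bond order 0.88), C3-C1 is 2.14 Å long (0.06), N9-O7 is 2.76 Å long (0.01). At 99% of that stretch the path is not yet at its end: the energy there lies 21.6 kcal/mol above the minimum at the product end of the path. For the whole step the calculation gives a -34.5 kcal/mol reaction energy in electronic energy between the minima at the two ends of the path at B3LYP-D3(BJ)/ma-def2-SVP (with p functions on hydrogen) in a conductor-like polarizable continuum model of water.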